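Which bonds have to be made and broken in `C=C[C:5]#[N+:7][O-:1].[CH2:8]=[S:3]>>C=C[C:5]1=[N:7][O:1][CH2:8][S:3]1`? C5-S3 and O1-C8 are the new bonds on the product side.

The step drawn here, read from left to right, is a 1,3-dipolar cycloaddition of a nitrile oxide to a thiocarbonyl group.

What does each molecule on the left bring to those bonds? `C=C[C:5]#[N+:7][O-:1]` is the nitrile oxide: C5 bears a vinyl group and is triply bonded to N7, which carries the positive formal charge, and N7 is bonded to O1, which carries the negative one. `[CH2:8]=[S:3]` is thioformaldehyde: C8 is a methylene carbon, doubly bonded to S3.

What stands on the right? `C=C[C:5]1=[N:7][O:1][CH2:8][S:3]1` is a neutral ring of five atoms, with C8 between O1 and S3 and with C5 between S3 and N7.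

And which bonds are gone? None between labelled atoms is lost outright: S3-C8 drops to a single bond, and C5-N7, triple on the left, is a double bond in the ring.

Electronic energies in the gas phase are used throughout; one set of geometries, optimised at B3LYP-D3(BJ)/def2-SVP, serves both levels; reaction energies are differences between the separate, relaxed molecules of the two sides. This step's reaction energy reads -43.7 kcal/mol at B3LYP-D3(BJ)/def2-SVP and -51.1 kcal/mol at ωB97M-V/def2-TZVP: a shift of -7.4 kcal/mol. For this class (71 counted steps), the same change of level shifts the reaction energy by -7.5 kcal/mol in the median, by -9.4 kcal/mol to -6.5 kcal/mol in eight of ten; among those counted, this step lies inside that span. Given a further step of the class, the estimate of the reaction energy at ωB97M-V/def2-TZVP is the value at B3LYP-D3(BJ)/def2-SVP less 7.5 kcal/mol, usually to within 1.9 kcal/mol, that span's farthest reach from its median; it is the shift's spread that the margin measures: how near either level comes to the true value is another matter. Worked on this step, -43.7 kcal/mol less 7.5 kcal/mol makes -51.2 kcal/mol; the value computed at ωB97M-V/def2-TZVP is -51.1 kcal/mol, 0.1 kcal/mol away, inside the margin.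

How often such an estimate holds was counted on some computed cases of the class; for further cases it may hold less often.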